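In `CC(=O)O[C:7]1=[CH:6][C:3](=O)[C@H:4]1C>>CC(=O)O/[C:7]([CH:6]=[C:3]=O)=[CH:4]\C`, an acetoxy group sits on C7, attached through its ester oxygen, while C4, the ring neighbour of C7, bears a methyl group and one hydrogen. The step drawn here, read from left to right, is an electrocyclic ring opening of a cyclobutenone to a vinylketene. The left side is a single four-membered carbocycle that holds a ketone and a ring double bond. Within that ring, C7 is double-bonded to C6, a carbon bearing one hydrogen; C6 is attached to the carbonyl carbon C3, and C3 to C4, a stereocentre as drawn. The right side has no ring: it is an open chain ending in the ketene group, with C3 as the ketene carbon that bears the oxygen. C3-C4 breaks, and C3 and C4 become the two ends of the opened framework. C3-C6 rises to a double bond. C7-C4 rises to a double bond, and the stereocentre at C4 is gone; the drawing gives this new double bond a defined geometry, with the acetoxy oxygen and the methyl group on the same side. C6-C7 drops to a single bond, which links the ketene group to the alkene carbon C7.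
Electronic energies in the gas phase are used throughout; each reaction energy is taken between the reactant and the product, each at its lowest located minimum; both levels are run on one set of geometries, from B3LYP-D3(BJ)/def2-SVP. The reaction energy of this step is 1.2 kcal/mol at M06-2X/def2-TZVP, 3.0 kcal/mol at ωB97M-V/def2-TZVP, a shift of +1.8 kcal/mol. Within the class, over 919 counted steps, the median shift is +2.5 kcal/mol and eight of ten fall between +2.0 kcal/mol and +3.1 kcal/mol; this step, one of those counted, lies under that span. As to a further step of the class, add 2.5 kcal/mol to the value at M06-2X/def2-TZVP, and the result estimates its reaction energy at ωB97M-V/def2-TZVP, give or take 0.6 kcal/mol, as far as that span reaches from the median; the margin tells how well the one level can stand in for the other in this class, not how accurate either is. Worked on this step, 1.2 kcal/mol plus 2.5 kcal/mol makes 3.7 kcal/mol, against 3.0 kcal/mol at ωB97M-V/def2-TZVP; the difference, 0.7 kcal/mol, is outside the margin.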